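In `ClC[C:1](CCl)=[O+:4][O-:7].C[OH:2]>>C[O:2][C:1](CCl)(CCl)[O:4][OH:7]`, the bonds to be made are C1-O2 and O7-H2, and the bond to be broken is O2-H2.

As drawn, from left to right, this step is an addition of the O-H bond of a single water or alcohol molecule across a carbonyl oxide, computed in the gas phase.

The carbonyl oxide on the left has C1 as its central carbon, which bears two chloromethyl groups and is doubly bonded to O4. O4 carries a formal positive charge and a single bond to the terminal O7, which carries a formal negative charge. The partner is methanol, whose O2 holds a methyl group and H2. The product side shows one neutral molecule. C1 bears a methoxy group through O2. H2 passes from O2 to O7, giving a hydroperoxide group in which O7 carries the former H2 and O4 links it to C1. C1-O4 drops to a single bond, leaving C1 with four single bonds, and O4 and O7 are without formal charge.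

The geometries come from B3LYP-D3(BJ)/def2-SVP and stay the same at both levels; a reaction energy is the difference between the separate, relaxed molecules of the two sides; all energies are electronic energies in the gas phase. For this step the calculation gives a reaction energy of -53.2 kcal/mol at M06-2X/def2-TZVP and of -51.0 kcal/mol at ωB97M-V/def2-TZVP; the shift is +2.2 kcal/mol. Over 95 counted steps of this class, shifts run from +0.5 kcal/mol to +2.2 kcal/mol in eight cases of ten, with a median of +1.6 kcal/mol; this step is among those counted and lies at the upper end of that span. As to a further step of the class, add 1.6 kcal/mol to the value at M06-2X/def2-TZVP, and the result estimates that step's reaction energy at ωB97M-V/def2-TZVP, allowing 1.1 kcal/mol, that span's farthest reach from its median; such a margin covers the move from one level to the other and says nothing of the error left at the second. For this step the rule yields -53.2 kcal/mol plus 1.6 kcal/mol, that is -51.6 kcal/mol, where ωB97M-V/def2-TZVP gives -51.0 kcal/mol; the difference, 0.6 kcal/mol, is inside the margin.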